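What happens in `CC[C:8](/[CH:6]=[N:2]/C1CCC1)=[N+:3]=[N-:9]>>CC[c:8]1[cH:6][n:2](C2CCC2)[n:9][n:3]1`, how high is the barrier, and what does the transition state look like?

The forecaster reasoned that the terminal nitrogen N9 of the diazo group would attack the imine nitrogen N2, but this is probably the wrong way round: in the usual picture, the lone pair of N2 attacks N9. The step drawn here, read from left to right, is a ring closure of an alpha-diazoimine to a 1,2,3-triazole.

Let us read the drawing slowly. On the left stands an open chain. C8 carries an ethyl group and the diazo unit, with N3 bonded to it and N9 at the end. C8 is also bonded to C6, which bears one hydrogen and a double bond to N2. N2 carries a cyclobutyl ring. On the right, both substituents are still there, the ethyl group on C8 and the cyclobutyl ring on N2. The right-hand molecule contains a five-membered ring of two carbons and three nitrogens. Going round that ring, C8 is bonded to C6 and N3, and N9 is bonded to N3 and N2. One bond forms as drawn, N2-N9, and nothing breaks as drawn.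

Now follow the forecaster from those structures to an energy. The forecaster expected a large driving force. It reasoned that the product would gain a full aromatic sextet. The forecaster argued that the diazo group would lose its high-energy charge-separated character. It judged that the reorganisation would stay in the plane with good orbital overlap. The forecaster concluded that the closure should be easy and that the barrier should be low. The main cost was expected to lie in bringing the chain into its closed planar shape and in starting the contact between the two nitrogens. The forecaster inferred that the transition state should come early because the step should be strongly exothermic. It pictured the new bond as still long at that point, with the carbon skeleton still close to the open reactant.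

Let us turn to the calculation and take the questions one at a time. Energies need a convention, and here unless something else is named, barriers are counted from the minimum at the reactant end of the path and given in electronic energy, in the gas phase, at PBE0-D3(BJ)/def2-TZVP//B3LYP-D3(BJ)/def2-SVP. Between the open chain and the closed ring, the step comes with a reaction energy of -29.2 kcal/mol between the minima at the two ends of the path, in electronic energy at PBE0-D3(BJ)/def2-TZVP//B3LYP-D3(BJ)/def2-SVP in the gas phase. The climb from the open chain comes out as a barrier that comes to 8.4 kcal/mol above the minimum at the reactant end of the path, in electronic energy at PBE0-D3(BJ)/def2-TZVP//B3LYP-D3(BJ)/def2-SVP in the gas phase. The blind forecast of 12.0 kcal/mol for the barrier in electronic energy above the minimum at the reactant end of the path at PBE0-D3(BJ)/def2-TZVP//B3LYP-D3(BJ)/def2-SVP in the gas phase lies 3.6 kcal/mol over the calculated value. As for the form of the path, the path runs in one stage.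

Next comes the geometry of the new bond. The closed ring has N2-N9 at 1.34 Å at the product end of the path. The optimised structure at the top of the path has N2-N9 at 2.29 Å at the transition state. The forecast of 2.15 Å for N2-N9 is 0.14 Å shorter than the calculated value and counts as a hit.

How far have the electrons moved at that point? To answer this, note that the charges are IAO charges and the bond orders are of Wiberg's kind, in the IAO basis, at B3LYP-D3(BJ)/def2-SVP. Start with the two nitrogens that are to meet: the open chain has a charge of -0.31 e on N2 at the reactant end of the path and a charge of -0.10 e on N9. The top of the path has a charge of -0.27 e on N2 at the transition state and a charge of -0.06 e on N9. Now the bonds themselves. The bond being made has an N2-N9 bond order of 0.31, and N2-N9 has made 20% of its change in bond order. Along the chain, the calculation has a C6-C8 bond order of 1.19, an N2-C6 bond order of 1.71 and an N3-N9 bond order of 2.20. On the place of the saddle point along the path, the blind forecast that the transition state would be early holds: the saddle point is early.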